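Student: How high is the barrier for this double hydrogen transfer, and how does the figure differ from one level of theory to another?

Start with the molecule as drawn, `[H]/N=C\[CH:4](C/[C:3](C)=[N:5]/[H])[NH2:9]`. C4 carries H4, the amino nitrogen N9 and an aldimine group, and a methylene group links it to C3. C3 is an imine carbon: it bears a methyl group and is doubly bonded to N5. N9 holds H9. So one end of the chain has a carbon and a nitrogen that each hold a hydrogen, and the other end has a carbon-nitrogen double bond.

Now read the product, `[H]/N=C\[C:4](C[CH:3](C)[NH2:5])=[N:9]/[H]`. The former H4 sits on C3 and the former H9 sits on N5. Two bonds form, C3-H4 and N5-H9. Two bonds break, C4-H4 and N9-H9. C4-N9 rises to a double bond, and C3-N5 drops to a single bond. The amine and the imine have changed places along the chain, while the aldimine group next to C4 is drawn the same on both sides. At the saddle point the reacting atoms form a ring of six atoms.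

Two things are open. What does it cost to move both hydrogens in one step? And what is the energy balance between two isomers that hold the same kinds of bond?

A convention comes before any energy: the level is B3LYP-D3(BJ)/def2-SVP in the gas phase and the energies are given in electronic energy, unless something else is named; a barrier is counted from the minimum at the reactant end of the path. The saddle point and the minima on either side of it were optimised there, and every other level is a single point on those geometries.

For the cost, the calculation finds a barrier of 55.0 kcal/mol in electronic energy above the minimum at the reactant end of the path at B3LYP-D3(BJ)/def2-SVP in the gas phase. For the balance it returns a reaction energy of -1.5 kcal/mol in electronic energy between the minima at the two ends of the path at B3LYP-D3(BJ)/def2-SVP in the gas phase.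

Next, the same level stripped of its dispersion term. The result is a barrier of 56.0 kcal/mol in electronic energy above the minimum at the reactant end of the path at B3LYP/def2-SVP//B3LYP-D3(BJ)/def2-SVP in the gas phase. Seen from the corrected side, at B3LYP-D3(BJ)/def2-SVP, in electronic energy, the D3(BJ) dispersion term moves the barrier, counted from the minimum at the reactant end of the path, by 1.0 kcal/mol, which counts as about the same.

Then comes the first of the two remaining levels, with a barrier of 63.2 kcal/mol in electronic energy above the minimum at the reactant end of the path at M06-2X/def2-TZVP//B3LYP-D3(BJ)/def2-SVP in the gas phase. As a shift, set against B3LYP-D3(BJ)/def2-SVP, M06-2X/def2-TZVP//B3LYP-D3(BJ)/def2-SVP raises the barrier, counted from the minimum at the reactant end of the path, by 8.2 kcal/mol, both in electronic energy in the gas phase. The two isomers are separated there by a reaction energy of -0.9 kcal/mol in electronic energy between the minima at the two ends of the path at M06-2X/def2-TZVP//B3LYP-D3(BJ)/def2-SVP in the gas phase.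

The final level yields a barrier of 63.4 kcal/mol in electronic energy above the minimum at the reactant end of the path at ωB97M-V/def2-TZVP//B3LYP-D3(BJ)/def2-SVP in the gas phase, along with a reaction energy of -0.6 kcal/mol in electronic energy between the minima at the two ends of the path at ωB97M-V/def2-TZVP//B3LYP-D3(BJ)/def2-SVP in the gas phase. Against the geometry's own level, set against B3LYP-D3(BJ)/def2-SVP, ωB97M-V/def2-TZVP//B3LYP-D3(BJ)/def2-SVP raises the barrier, counted from the minimum at the reactant end of the path, by 8.4 kcal/mol, both in electronic energy in the gas phase.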